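`[Rh+2:2]<-1<-2<-3<-4(<-[n:5]5c([nH]c(cc5-c5[cH:3]c6cn[nH]c6cc5)-c5cc(ccc5)F)=O)([O:4]C(=[O:6])C)<-[cH]5[cH-]1[cH]2[cH]4[cH]35`

The organic partner is a pyrimidinone held on Rh2 through its ring nitrogen N5. It carries a fluorophenyl group and, on the carbon bonded to N5, a benzene ring fused to a pyrazole; C3 is the carbon of that benzene ring between the biaryl link and the fusion, and it bears H3. The step reads `[Rh+2:2]<-1<-2<-3<-4(<-[n:5]5c([nH]c(cc5-c5[cH:3]c6cn[nH]c6cc5)-c5cc(ccc5)F)=O)([O:4]C(=[O:6])C)<-[cH]5[cH-]1[cH]2[cH]4[cH]35>>[Rh+2:2]<-1<-2<-3<-4<-5([c:3]6c7cn[nH]c7ccc6-c6[n:5]5c(=O)[nH]c(c6)-c5cccc(F)c5)(<-[cH]5[cH]1[cH]2[cH]4[cH-]53)<-[O:4]=C([OH:6])C`. The ligands of Rh2 at the start include cyclopentadienyl and acetate; O4 is bonded to Rh2, and O6, the carbonyl oxygen of the acetate, stands free. Though it is not drawn, at the start C3 is in contact with Rh2. In the drawing Rh2-C3 and H3-O6 form while C3-H3 breaks. The step is a metalation of an aromatic carbon by rhodium, with the proton passed to a bound carboxylate. The complex bears one positive charge overall, and the counterion was left out. OrbMol v2 (a neural network potential) provided the energies and structures. Opening the carboxylate chelate comes before this step and is not in the barrier.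

The forecast was made blind, from the structures, the kind of step and a remark on the starting form, with no number. The forecaster took the bare cyclopentadienyl ring to leave the cationic rhodium electrophilic and open to approach, with N5 as anchor and O6 pointing towards H3. As C3 already touched Rh2, the forecaster judged much of the cost of bringing the arene to the metal already paid and looked for a modest barrier. Closing a metallacycle of favourable size seemed to help, though C3 lay in the crowded position beside the fused pyrazole, and turning the biaryl towards planarity was thought to add a little to the cost. At the transition state the forecaster pictured a concerted arrangement with H3 shared between C3 and O6, the carbon-hydrogen bond well stretched and the bond from Rh2 to C3 almost formed. A strong metal-aryl bond and neutral acetic acid on O4 were set against the lost carbon-hydrogen bond and the lost attraction between cation and acetate, and the balance looked near thermoneutral, perhaps slightly downhill.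

OrbMol v2 imitates ωB97M-V/def2-TZVPD; a small network trained at this level on like steps corrected the electronic energies. The energies come first, the geometry after them. Energies are gas-phase electronic energy, measured from the starting minimum. The step climbs a 6.2 kcal/mol barrier. The barrier belongs to one starting conformer. For the barrier the guess stood at 10.0 kcal/mol, 3.8 kcal/mol too high. Counted from the start, the final form is 16.5 kcal/mol lower. The final form sits behind a return barrier of 22.7 kcal/mol. The guess of -1.5 kcal/mol for the end minus the start lay 15.0 kcal/mol too high. Zero-point energy is not part of the electronic energies, and a hydrogen moves in this step.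

At the top Rh2-C3 stands at 2.22 Å; it is 2.51 Å at the outset and 2.02 Å at the finish. The guess for Rh2-C3 at the transition state, 2.18 Å, proved 0.04 Å too short. C3-H3 goes from 1.08 Å at the outset to 1.27 Å at the top. For C3-H3 at the transition state the forecast was 1.33 Å, 0.06 Å too long. At the top H3-O6 is 1.41 Å, at the finish 0.98 Å. The angle C3-H3-O6 measures 161° at the top. Rh2-O4 measures 2.07 Å at the top, against 2.03 Å at the outset and 2.14 Å at the finish. At the top the angle N5-Rh2-C3 is 77°, at the finish 78°, and the angle O4-Rh2-C3 is 101° at the top. Just this one step of the cycle was calculated.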